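`COC(=O)[C:5](C)=[N+:4]=[N-:3].N#C[C:9]#[CH:2]>>COC(=O)[C@@:5]1(C)[N:4]=[N:3][C:9](C#N)=[CH:2]1`

`C[C:5](c1ccccc1)=[N+:4]=[N-:3].N#C[C:9]#[CH:2]>>C[C@@:5]1(c2ccccc2)[N:4]=[N:3][C:9](C#N)=[CH:2]1`

As drawn, from left to right, either reaction is a 1,3-dipolar cycloaddition of a diazo compound to an alkyne.

One swap separates the two reactions: the group on C5 is methoxycarbonyl in the methoxycarbonyl member and phenyl in the phenyl member. Everything else in the drawings is shared. Each diazo compound has a methyl group and the varied group on C5, and C5 is double-bonded to N4, which carries the plus charge, with N3 at the end of the chain carrying the minus charge. The partner in both is the same alkyne: C2 bears a hydrogen, C9 bears a cyano group, and the two are triple-bonded. Two bonds form, C5-C2 and N3-C9. No bond breaks outright. C5-N4 drops to a single bond, and C2-C9 drops to a double bond. So the varied group sits directly on an atom that gains a bond: C5, one of the two carbons of the new bond C5-C2. Both products are neutral five-membered rings running C5, N4, N3, C9, C2, with a nitrogen-nitrogen double bond between N4 and N3 and a carbon-carbon double bond between C9 and C2. C5 is now a ring carbon with four different substituents: methyl, the varied group, N4 and C2. The cyano group stays on C9.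

The energies at both levels rest on the geometries optimised at B3LYP-D3(BJ)/def2-SVP; both members' barriers are counted from the separated molecules; a gap is called only where it is larger than 1.0 kcal/mol; every barrier below is an electronic energy in the gas phase. At B3LYP-D3(BJ)/def2-SVP the barrier is 9.8 kcal/mol for the methoxycarbonyl member and 6.9 kcal/mol for the phenyl member; the gap is 2.9 kcal/mol, and the lower barrier is the phenyl member's. At B3LYP-D3(BJ)/def2-TZVP, the methoxycarbonyl member has a barrier of 12.2 kcal/mol and the phenyl member one of 8.7 kcal/mol; between the two lies a gap of 3.5 kcal/mol, the phenyl member being the lower. The methoxycarbonyl member's barrier moves by +2.4 kcal/mol from B3LYP-D3(BJ)/def2-SVP to B3LYP-D3(BJ)/def2-TZVP, the phenyl member's by +1.8 kcal/mol; the gap, the phenyl member's barrier less the methoxycarbonyl member's, goes from -2.9 kcal/mol to -3.5 kcal/mol: a move of 0.6 kcal/mol. For the 407 pairs counted in this class, which 380 reactions make up, the median size of a barrier's move is 2.5 kcal/mol, that of a gap's move 0.4 kcal/mol; 1.0 kcal/mol or less is the move of eight gaps in ten; where the gap is called at B3LYP-D3(BJ)/def2-SVP, in 282 pairs, the order holds at B3LYP-D3(BJ)/def2-TZVP in 247, turns in 1 and is too close to call in 34; the count takes in this pair too. Turning to a further pair of the class, take the gap at B3LYP-D3(BJ)/def2-SVP as the estimate of the gap at B3LYP-D3(BJ)/def2-TZVP, usually to within 1.0 kcal/mol; a barrier by itself moves by 2.5 kcal/mol in the median, at least twice as far as a gap (0.4 kcal/mol); the 1.0 kcal/mol comes from the spread of the gaps' moves and says nothing of the error of either level. This pair's gap moves by 0.6 kcal/mol, within the allowance of 1.0 kcal/mol; the order of the two holds, with the phenyl member the lower at B3LYP-D3(BJ)/def2-SVP as at B3LYP-D3(BJ)/def2-TZVP.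

How often such an estimate holds was counted on some computed cases of the class; for further cases it may hold less often.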